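We begin with what the forecaster could see: the two structures, the bonds that change, the level and the medium. What it could not see was any number from the calculation. Partner A is `[OH:3][N:2]1[CH2:5][NH:6]1`, which bears H3, N2, O3, C5 and N6, and partner B is `[O:7]=[CH:8]O`, which bears O7 and C8. Let us draw it on the board. Partner A carries a three-membered ring of N2, C5 and N6, and N2 also bears the hydroxyl group O3-H3. In partner B, C8 carries the doubly bonded O7 and a hydroxyl group. Two bonds form, C8-C5 and O7-H3, and two break, C5-N2 and O3-H3. In the drawn product the ring is gone, N2-O3 has risen to a double bond, and C8-O7 has dropped to a single bond.

The forecaster pictured H3 travelling from O3 to O7 while the ring opens and C5 attaches to C8. It reasoned that continuous electron flow around a closed cycle of atoms would keep the barrier from being prohibitive. The forecaster argued that the ring opening and the new nitrogen-oxygen double bond would help. It expected costs at C8, which would have to become tetrahedral. It also expected the carbon-carbon bond to be intrinsically demanding, and the bent hydrogen transfer to cost something as well. The forecaster judged this balance and named a figure for the barrier. It reasoned that C5 would be a poor nucleophile, so C8-C5 should be only partly made and still long at the transition state. It expected O3-H3 to be stretched, with H3 in transit between the two oxygens. The forecaster pictured carbon-carbon formation balanced against ring opening and concluded that the transition state would be central.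

Now to the saddle point itself. The calculation locates one with a single imaginary frequency of 811i cm-1, and along the path the bonds change in one stage. Turning to that imaginary mode, O3-H3 makes up 59% of the stretching of the four forming and breaking bonds in the imaginary mode, and O7-H3 makes up 32% of the stretching of the four forming and breaking bonds in the imaginary mode.

Take the new carbon-carbon bond, with a C8-C5 distance of 1.53 Å at the product end of the path and a C8-C5 distance of 2.24 Å at the transition state. The forecast of 2.10 Å for C8-C5 is 0.14 Å shorter than the calculated value and counts as a hit. We look at O3-H3 in the same way, with an O3-H3 distance of 0.98 Å at the reactant end of the path and an O3-H3 distance of 1.33 Å at the transition state. The forecast of 1.20 Å for O3-H3 is 0.13 Å shorter than the calculated value. The bond that H3 is forming stands with an O7-H3 distance of 0.97 Å at the product end of the path and an O7-H3 distance of 1.11 Å at the transition state. The ring bond that opens has a C5-N2 distance of 1.44 Å at the reactant end of the path and a C5-N2 distance of 1.84 Å at the transition state.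

How far has each bond come? On the scale we use for that, bond orders are Wiberg bond orders in the IAO basis and charges are IAO charges, at B3LYP-D3(BJ)/def2-SVP. The bond order of C8-C5 at the transition state, 0.34, is smaller than that of O7-H3, 0.54, and the bond order of C5-N2 at the transition state, 0.50, is larger than that of O3-H3, 0.32. The two neighbouring bonds carry an N2-O3 bond order of 1.38 at the transition state and a C8-O7 bond order of 1.33. Put as progress, C8-C5 stands at 36% of its change in bond order, and O7-H3 stands at 61% of its change in bond order. Likewise C5-N2 stands at 49% of its change in bond order, and O3-H3 stands at 61% of its change in bond order. Over the whole set, the four forming and breaking bonds have made 52% of their change in bond order on average, with a synchronicity of 0.88 at the transition state. The blind forecast that the transition state would be central holds: the transition state is central.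

That leaves the energy. Unless something else is named, an energy here is an electronic energy at ωB97M-V/def2-TZVP on geometries from B3LYP-D3(BJ)/def2-SVP in the gas phase, and a barrier is counted from the complex of the two partners. Next, the two partners at the saddle point. The electronic distortion energy of partner B at B3LYP-D3(BJ)/def2-SVP in the gas phase, 19.9 kcal/mol, is smaller than that of partner A, 73.3 kcal/mol. The calculation also has an electronic interaction energy of -52.3 kcal/mol between the two distorted partners at the transition state at B3LYP-D3(BJ)/def2-SVP in the gas phase. On the orbital side, the gap from the HOMO of partner B to the LUMO of partner A at B3LYP-D3(BJ)/def2-SVP, 9.4 eV, is larger than the gap from the HOMO of partner A to the LUMO of partner B at B3LYP-D3(BJ)/def2-SVP, 6.7 eV. For the step as a whole, the calculation gives a reaction energy in electronic energy between the minima at the two ends of the path at ωB97M-V/def2-TZVP//B3LYP-D3(BJ)/def2-SVP in the gas phase that comes to -25.1 kcal/mol. Last comes the climb itself. In the calculation, keeping the structures of the saddle point and of the minima on both sides as B3LYP-D3(BJ)/def2-SVP gave them, the barrier in electronic energy above the complex of the two partners in the gas phase is 48.4 kcal/mol at B3LYP-D3(BJ)/def2-SVP, 55.7 kcal/mol at M06-2X/def2-TZVP and 55.5 kcal/mol at ωB97M-V/def2-TZVP. The blind forecast of 34.0 kcal/mol for the barrier in electronic energy above the complex of the two partners at ωB97M-V/def2-TZVP//B3LYP-D3(BJ)/def2-SVP in the gas phase lies 21.5 kcal/mol under the calculated value.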